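Start with what sits on the reacting atoms in `COC(=O)C[N:4]1CCCC1.[CH3:2][Br:6]>>COC(=O)C[N+:4]1([CH3:2])CCCC1.[Br-:6]`. The amine partner contains a five-membered ring of one nitrogen and four carbons. N4 bears two ring carbons and a methylene group, and that methylene carbon holds the ester group. C2 is a methyl carbon with three hydrogens, and Br6 is its one other neighbour. You can read the change straight off the drawing: N4-C2 forms and C2-Br6 breaks. On the right, N4 carries a formal positive charge and Br6 stands alone as bromide. The step drawn here, read from left to right, is a Menshutkin reaction (an amine with an alkyl halide).

What could you reason from the structures alone? The forecaster reasoned that the substitution would be concerted and would pass through one transition state, so the path should run in one stage. The forecaster argued that the ester group would reduce the nucleophilicity of N4 moderately. It reasoned that the ring would keep the groups on N4 tied back. It thought that bromide would be a good leaving group. It expected a barrier typical for an amine with this alkyl halide in a polar medium. The forecaster judged that C2-Br6 would change before N4-C2. The forecaster pictured a moderately exergonic reaction, and it concluded that the transition state would be central.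

Now let us turn to the calculation. What follows is electronic energy at B3LYP-D3(BJ)/ma-def2-SVP (with p functions on hydrogen) in a conductor-like polarizable continuum model of acetonitrile wherever nothing else is named, with each barrier counted from the complex of the two partners; the geometries were optimised in that medium too. Bond orders are Wiberg bond orders in the IAO basis.

Take N4-C2 and C2-Br6 as your two gauges along the path. At 2% of the stretch of the path in which the bonds change the electronic energy at B3LYP-D3(BJ)/ma-def2-SVP (with p functions on hydrogen) in a conductor-like polarizable continuum model of acetonitrile is 2.6 kcal/mol above the complex of the two partners, with N4-C2 at 2.62 Å (bond order 0.06), C2-Br6 at 2.02 Å (0.92).

Where does the transition state lie? The transition state comes at 40% of the stretch of the path in which the bonds change. The blind forecast that the transition state would be central does not hold: judged by how far the bond changes have come at the transition state, 37% on average (under 40% early, over 60% late), the transition state is early; the per cent of the stretch says where it lies on the way, which is another measure.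

How high does it stand? The calculation gives a barrier of 13.6 kcal/mol in electronic energy above the complex of the two partners at ωB97M-V/def2-TZVP//B3LYP-D3(BJ)/ma-def2-SVP (with p functions on hydrogen) in a conductor-like polarizable continuum model of acetonitrile. Next to it stands a barrier of 8.4 kcal/mol in electronic energy above the complex of the two partners at B3LYP-D3(BJ)/ma-def2-SVP (with p functions on hydrogen) in a conductor-like polarizable continuum model of acetonitrile. On the height, the blind forecast of 22.0 kcal/mol for the barrier in electronic energy above the complex of the two partners at B3LYP-D3(BJ)/ma-def2-SVP (with p functions on hydrogen) in a conductor-like polarizable continuum model of acetonitrile came out 13.6 kcal/mol too high.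

Do N4-C2 and C2-Br6 change together or one after the other? N4-C2 is half changed at 54% of the stretch of the path in which the bonds change; C2-Br6 is half changed at 46% of that stretch. The blind forecast that C2-Br6 would change before N4-C2 along the path has the numbers leaning in its favour: they put C2-Br6 ahead, though not by enough on every measure for a firm call. For the form of the path, the forecast that the path would run in one stage holds: the path has a single stage.

Now look once more at N4-C2 and C2-Br6. At 72% of the stretch of the path in which the bonds change the electronic energy at B3LYP-D3(BJ)/ma-def2-SVP (with p functions on hydrogen) in a conductor-like polarizable continuum model of acetonitrile is 2.0 kcal/mol below the complex of the two partners, with N4-C2 at 1.87 Å (bond order 0.68), C2-Br6 at 2.66 Å (0.18).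

The point at 72% of that stretch is not the path's end: its energy stands 23.0 kcal/mol above the minimum at the product end of the path. Last comes a reaction energy of -25.0 kcal/mol in electronic energy between the minima at the two ends of the path at B3LYP-D3(BJ)/ma-def2-SVP (with p functions on hydrogen) in a conductor-like polarizable continuum model of acetonitrile.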